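Notes on this one, for later use. The forecaster had the structures, the two bonds that change, the level, the medium and the question. It had no number from the calculation: no energy, no distance, no charge. So I start where it started, with the drawing:

`CC(C)c1ccc(-[c:2]2[n:7][s:4][c:8](=O)[o:9]2)s1>>CC(C)c1ccc([C:2]#[N+:7][S-:4])s1.O=[C:8]=[O:9]`

The step drawn here, read from left to right, is a loss of carbon dioxide from a 1,3,4-oxathiazol-2-one to a nitrile sulfide.

Going through the left side atom by atom, the five-membered ring runs C2, N7, S4, C8, O9 and back to C2. C2 carries the thiophene ring, which in turn carries an isopropyl group. C8 carries the oxygen outside the ring, so it is a carbonyl carbon with S4 and O9 as its ring neighbours. N7 stands between C2 and S4.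

On the right side the thiophene ring and its isopropyl group are unchanged. C2 is joined to N7 by a triple bond, and N7 is joined to S4, with a formal plus on N7 and a formal minus on S4. C8, O9 and the carbonyl oxygen leave as carbon dioxide.

Two bonds break, C2-O9 and S4-C8, and they are the two that tie the C8-O9 unit to the rest of the ring. C2 keeps the thiophene ring and N7. S4 keeps N7 alone. Nothing is added to the molecule and no atom moves to a new partner.

From this drawing alone three things would have to be guessed: how long the two breaking bonds get at the transition state, how high the barrier stands, and where on the path the transition state sits.

The forecaster reasoned that S4-C8 was a long, weak bond to a carbonyl carbon already on its way to carbon dioxide. It expected that bond to be stretched well beyond its equilibrium length. The forecaster judged C2-O9 to be a short bond with partial double character. It expected only moderate elongation there at the saddle point. The forecaster argued that both bonds had to be substantially loosened before the dipole could begin to form, and it thought the barrier had to be set by that need. The forecaster pictured the transition state roughly midway between reactant and products.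

On to the calculation, geometry first. The calculation takes the oxygen side from C2-O9 at 1.37 Å at the reactant end of the path to C2-O9 at 2.05 Å at the transition state. The forecast of 1.85 Å for C2-O9 was 0.20 Å too short. On the sulfur side the path runs from S4-C8 at 1.79 Å at the reactant end of the path to S4-C8 at 2.19 Å at the transition state. The forecast of 2.35 Å for S4-C8 was 0.16 Å too long.

How high is the climb to that geometry? Barriers are counted from the minimum at the reactant end of the path; unless something else is named they are given in free energy (low modes after Grimme, 1 atm), in the gas phase, at ωB97X-D/def2-SVP//B3LYP-D3(BJ)/def2-SVP. Across the whole step the computed figure is a 9.0 kcal/mol reaction energy in free energy (low modes after Grimme, 1 atm) between the minima at the two ends of the path at ωB97X-D/def2-SVP//B3LYP-D3(BJ)/def2-SVP in the gas phase. The climb itself comes out as a 37.3 kcal/mol barrier in free energy (low modes after Grimme, 1 atm) above the minimum at the reactant end of the path at ωB97X-D/def2-SVP//B3LYP-D3(BJ)/def2-SVP in the gas phase. The blind forecast of 32.0 kcal/mol for the barrier in free energy (low modes after Grimme, 1 atm) above the minimum at the reactant end of the path at ωB97X-D/def2-SVP//B3LYP-D3(BJ)/def2-SVP in the gas phase was 5.3 kcal/mol too low.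

Now for the bonding at the saddle point. The bond orders are of Wiberg's kind, in the IAO basis and the charges are IAO charges, at B3LYP-D3(BJ)/def2-SVP. The bond order of C2-O9 at the transition state, 0.27, is smaller than that of S4-C8, 0.53. Two of the bonds that stay in the fragments carry a bond order of 2.19 for C2-N7 at the transition state and a bond order of 1.54 for C8-O9.

Charges go beside their reactant values, one atom at a time. The sulfur atom runs from a charge of 0.35 e on S4 at the reactant end of the path to a charge of 0.11 e on S4 at the transition state. The ring oxygen runs from a charge of -0.30 e on O9 at the reactant end of the path to a charge of -0.43 e on O9 at the transition state. The carbonyl carbon runs from a charge of 0.37 e on C8 at the reactant end of the path to a charge of 0.51 e on C8 at the transition state.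

The path has a single stage. As for the sequence, along the path C2-O9 changes before S4-C8. That leaves how far each breaking bond has come. C2-O9 stands at 74% of its change in bond order at the transition state, and S4-C8 stands at 49% of its change in bond order. On average the two breaking bonds stand at 62% of their change in bond order. The blind forecast that the transition state would be central does not hold: this is a late transition state.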